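Before any energy is believed, what do the drawn structures themselves say? In `C[C:2](C)=[N+:6]([NH-:5])[CH2:8]N` the nitrogen N6 carries a formal positive charge and three neighbours: the carbon C2, which bears two methyl groups and is drawn with a double bond to N6; the nitrogen N5, which has one hydrogen and a formal negative charge; and the methylene carbon C8, which holds an amino group. In the product `C[C:2](C)=[N:6][NH:5][CH2:8]N` both formal charges are gone, and C8, with its amino group still attached, sits on N5. Two events are therefore needed: C8-N6 breaks and C8-N5 forms. The methylene carbon moves from one nitrogen to the adjacent one, and the double bond from C2 to N6 is drawn the same on both sides.

What must be fixed before a barrier means anything? The zero, the kind of energy, the medium and the level at which the geometries were found. Here barriers are counted from the minimum at the reactant end of the path; unless something else is named they are given in electronic energy, in the gas phase, at B3LYP-D3(BJ)/def2-SVP.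

How high is the saddle point for this migration at the geometry's own level? The search for it yields a 46.0 kcal/mol barrier in electronic energy above the minimum at the reactant end of the path at B3LYP-D3(BJ)/def2-SVP in the gas phase. And where does the path end? The product side closes with a reaction energy of -23.4 kcal/mol in electronic energy between the minima at the two ends of the path at B3LYP-D3(BJ)/def2-SVP in the gas phase.

A sceptic then asks what other levels make of the same structures. How far does the number differ from one level name to the next? Single points come next, one level at a time. The calculation gives a 50.7 kcal/mol barrier in electronic energy above the minimum at the reactant end of the path at M06-2X/def2-TZVP//B3LYP-D3(BJ)/def2-SVP in the gas phase. Set against the starting level, going from B3LYP-D3(BJ)/def2-SVP to M06-2X/def2-TZVP//B3LYP-D3(BJ)/def2-SVP, in electronic energy in the gas phase, raises the barrier, counted from the minimum at the reactant end of the path, by 4.7 kcal/mol. For the two ends of the path this level returns a reaction energy of -24.9 kcal/mol in electronic energy between the minima at the two ends of the path at M06-2X/def2-TZVP//B3LYP-D3(BJ)/def2-SVP in the gas phase.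

What does the remaining level say? Its single points lead to a 48.9 kcal/mol barrier in electronic energy above the minimum at the reactant end of the path at ωB97M-V/def2-TZVP//B3LYP-D3(BJ)/def2-SVP in the gas phase. For the two ends of the path they lead to a reaction energy of -26.0 kcal/mol in electronic energy between the minima at the two ends of the path at ωB97M-V/def2-TZVP//B3LYP-D3(BJ)/def2-SVP in the gas phase. As for the shift, going from B3LYP-D3(BJ)/def2-SVP to ωB97M-V/def2-TZVP//B3LYP-D3(BJ)/def2-SVP, in electronic energy in the gas phase, raises the barrier, counted from the minimum at the reactant end of the path, by 2.9 kcal/mol.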